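Let us stay with what is drawn on the board for a while. On the left stands `Fc1ccc([C:6]#[N+:8][O-:9])cc1`. C6 carries the fluorophenyl ring and is triple-bonded to N8; N8 has a formal positive charge, and O9 beside it has a formal negative charge. On the right stands `C1CC1[C:5]#[CH:4]`. Here C4 is the terminal alkyne carbon and carries one hydrogen, while C5 carries the cyclopropyl group.

So each molecule offers two reacting ends: C6 and O9 on one side, C4 and C5 on the other. There are two ways to join them, and each way makes two new bonds and a five-membered ring. We name the paths by where the substituted carbon C5 ends up.

The first way is `Fc1ccc([C:6]#[N+:8][O-:9])cc1.C1CC1[C:5]#[CH:4]>>Fc1ccc(-[c:6]2[n:8][o:9][cH:4][c:5]2C2CC2)cc1`. C6-C5 forms and O9-C4 forms, and the product is `Fc1ccc(-c2nocc2C2CC2)cc1`. In that ring the carbon with the cyclopropyl group is bonded to the carbon with the aryl ring, and the carbon with the hydrogen is bonded to oxygen. This is the substituted carbon at carbon path.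

The second way is `Fc1ccc([C:6]#[N+:8][O-:9])cc1.C1CC1[C:5]#[CH:4]>>Fc1ccc(-[c:6]2[n:8][o:9][c:5](C3CC3)[cH:4]2)cc1`. C6-C4 forms and O9-C5 forms, and the product is `Fc1ccc(-c2cc(C3CC3)on2)cc1`. Now the cyclopropyl group stands on the ring carbon bonded to oxygen, and the carbon with the hydrogen lies between the two substituted ring carbons. This is the substituted carbon at oxygen path.

The forecaster reasoned that the highest occupied orbital of the alkyne would have its larger coefficient on C4 and that the lowest unoccupied orbital of the other partner would be largest on C6. The forecaster thought that C6 would therefore prefer C4. The forecaster argued that the cyclopropyl group would be pressed against the aryl-bearing C6 on the one path and that it would sit beside the small O9 on the other. The forecaster expected that the substituted carbon at oxygen path would have the lower barrier.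

Barriers are counted from the separated molecules; unless something else is named they are given in electronic energy, in the gas phase, at ωB97M-V/def2-TZVP//B3LYP-D3(BJ)/def2-SVP. The blind forecast that the substituted carbon at oxygen path would have the lower barrier does not hold: the barrier in electronic energy above the separated molecules at ωB97M-V/def2-TZVP//B3LYP-D3(BJ)/def2-SVP in the gas phase on the substituted carbon at oxygen path, 14.7 kcal/mol, and that on the substituted carbon at carbon path, 15.6 kcal/mol, are about the same. Set side by side, the barrier in electronic energy above the separated molecules at ωB97M-V/def2-TZVP//B3LYP-D3(BJ)/def2-SVP in the gas phase of the substituted carbon at carbon path and that of the substituted carbon at oxygen path lie 0.9 kcal/mol apart, which counts as about the same. The substituted carbon at oxygen path and the substituted carbon at carbon path lie too close to name a winner.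

What do the two saddle points look like, then? On both paths the reacting atoms form a ring of five atoms: C6, N8, O9, C4 and C5. We want to know how far each new bond has come there. The charges are IAO charges and the bond orders are of Wiberg's kind, in the IAO basis, at B3LYP-D3(BJ)/def2-SVP.

Take the substituted carbon at carbon path to begin with. C6-C5 stands at 22% of its change in bond order at the transition state of the substituted carbon at carbon path, and O9-C4 stands at 19% of its change in bond order. C6-C5 and O9-C4 are about equally far along at the transition state of the substituted carbon at carbon path. Now we turn to the substituted carbon at oxygen path, where C6-C4 stands at 22% of its change in bond order at the transition state of the substituted carbon at oxygen path, and O9-C5 stands at 15% of its change in bond order. Looking at the two paths as a pair, the transition state is early in both paths.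

Next we ask where the charge sits on the ring atoms. At the ends of the other partner, the two paths are about the same in the charge on C6 and the charge on O9, all at the transition state. The alkyne carbons are what we still have to compare. We find C4 with a charge of -0.26 e at the transition state of the substituted carbon at oxygen path, next to C5 with a charge of 0.02 e. On the other path we find C4 with a charge of -0.19 e at the transition state of the substituted carbon at carbon path, next to C5 with a charge of -0.07 e.

Now the two products, each with its five-membered ring closed: the reaction energy in electronic energy between the separate, relaxed molecules of the two sides at ωB97M-V/def2-TZVP//B3LYP-D3(BJ)/def2-SVP in the gas phase on the substituted carbon at carbon path, -82.6 kcal/mol, is higher than that on the substituted carbon at oxygen path, -86.7 kcal/mol. Our final line on the board holds a second pair of barriers: the barrier in electronic energy above the separated molecules at B3LYP-D3(BJ)/def2-SVP in the gas phase on the substituted carbon at carbon path, 11.8 kcal/mol, is higher than that on the substituted carbon at oxygen path, 10.6 kcal/mol.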